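`CCOC(=O)[C:5]1=[CH:8][CH:4]=[CH:1][C@@:2]1(C)[C:7](=O)OC`

Read from the structures, a methyl ester group and a methyl group share the ring carbon C2, and an ethyl ester group sits on the neighbouring ring carbon C5: `CCOC(=O)[C:5]1=[CH:8][CH:4]=[CH:1][C@@:2]1(C)[C:7](=O)OC>>CCOC(=O)[C:5]1=[C:2](C)[C@H:1]([C:7](=O)OC)[CH:4]=[CH:8]1`. The step drawn here, read from left to right, is a [1,5]-sigmatropic shift of an acyl group around a cyclopentadiene ring.

The reactant has a ring of five carbons, C2, C5, C8, C4 and C1, and C2 is its one saturated ring atom. C2 has four carbon neighbours: C1 and C5 in the ring, the carbon of the methyl group, and C7. C7 is the carbonyl carbon of the methyl ester group and carries that group's carbonyl oxygen and methoxy oxygen. C2 is a stereocentre as drawn. The ring holds two carbon-carbon double bonds, C8-C5 and C1-C4, linked through the single bond C4-C8. C8, C4 and C1 each bear one hydrogen, and C5 bears the ethyl ester group through its carbonyl carbon.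

The step forms one bond and breaks one, both at C7: C7-C2 breaks and C7-C1 forms, and C1 and C2 are ring neighbours. The other four changes lie inside the ring. C2-C5 rises to a double bond, and C4-C8 rises to a double bond. C1-C4 drops to a single bond, and C8-C5 drops to a single bond. In the product, the saturated ring atom and stereocentre is C1, which bears C7 and one hydrogen. C2 now bears the methyl group as its only substituent, and C5 still bears the ethyl ester group.

Gas phase, electronic energies, barriers from the reactant at its lowest located minimum; the geometries come from B3LYP-D3(BJ)/def2-SVP. This step's barrier is 29.5 kcal/mol at B3LYP-D3(BJ)/def2-SVP and 31.2 kcal/mol at ωB97M-V/def2-TZVP: it moves by +1.7 kcal/mol. For that change the class's median is +2.2 kcal/mol over 136 steps computed alike; eight of ten lie between 0.0 kcal/mol and +3.3 kcal/mol; this step lies inside that span. A next step of this class computed alike: its barrier at B3LYP-D3(BJ)/def2-SVP plus the class's median, give or take 2.2 kcal/mol, is what to expect at ωB97M-V/def2-TZVP: it held in eight of ten or more of these steps. This step's own sum, 31.7 kcal/mol, misses its barrier at ωB97M-V/def2-TZVP by 0.5 kcal/mol: within the allowance; with nothing added the two barriers lie 1.7 kcal/mol apart; this step is itself among the 136 steps counted.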